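Question: how high is the barrier for the addition of `CC#[N+][O-]` to `C=C(SC)C(=O)OC`, and what does that figure depend on?

Start with the drawn structures. In `C[C:9]#[N+:5][O-:1]` the carbon C9 carries a methyl group and is joined through N5 to the terminal oxygen O1, with formal charges on N5 and O1. In `COC(=O)[C:7](SC)=[CH2:8]` the carbon C7 bears both an ester group and a methylthio group, while C8 is a plain methylene end. C9-C8 forms and O1-C7 forms, so the product `COC(=O)[C@@:7]1(SC)[CH2:8][C:9](C)=[N:5][O:1]1` contains a ring of five atoms with a fully substituted C7 next to O1.

The forecaster reasoned that the ester group makes the alkene a readier partner for the dipole. It reasoned that the methylthio group pushes electron density into the double bond, and that this polarization should keep the activation from growing large. The forecaster thought that trading a triple and a double bond for two single bonds and one carbon-nitrogen double bond should release much energy, and that the lost conjugation with the ester should count for little against it.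

On conventions, what follows is electronic energy at ωB97M-V/def2-TZVP on geometries from B3LYP-D3(BJ)/def2-SVP in the gas phase wherever nothing else is named, with each barrier counted from the separated molecules. For the saddle point the calculation gives a barrier of 9.0 kcal/mol in electronic energy above the separated molecules at ωB97M-V/def2-TZVP//B3LYP-D3(BJ)/def2-SVP in the gas phase. As to this height, the blind forecast of 12.0 kcal/mol for the barrier in electronic energy above the separated molecules at ωB97M-V/def2-TZVP//B3LYP-D3(BJ)/def2-SVP in the gas phase was 3.0 kcal/mol too high. The product side shows a reaction energy of -49.3 kcal/mol in electronic energy between the separate, relaxed molecules of the two sides at ωB97M-V/def2-TZVP//B3LYP-D3(BJ)/def2-SVP in the gas phase. The blind forecast of -40.0 kcal/mol for the reaction energy in electronic energy between the separate, relaxed molecules of the two sides at ωB97M-V/def2-TZVP//B3LYP-D3(BJ)/def2-SVP in the gas phase was 9.3 kcal/mol too high.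

Now the kind of energy. Zero-point energy comes next: going from electronic energy to electronic energy with zero-point energy at B3LYP-D3(BJ)/def2-SVP in the gas phase moves the barrier, counted from the separated molecules, by 0.9 kcal/mol, which counts as about the same. With thermal terms, going from electronic energy to enthalpy at B3LYP-D3(BJ)/def2-SVP in the gas phase moves the barrier, counted from the separated molecules, by 0.4 kcal/mol, which counts as about the same. The free energy is another matter: going from electronic energy to free energy (harmonic, 1 atm) at B3LYP-D3(BJ)/def2-SVP in the gas phase raises the barrier, counted from the separated molecules, by 12.8 kcal/mol. In the treatment of low modes after Grimme, each vibration's entropy lies between that of a harmonic oscillator and that of a free rotor, closer to the rotor the softer the vibration, while zero-point energy and enthalpy stay harmonic. Treated this way, the step has a barrier of 22.1 kcal/mol in free energy (low modes after Grimme, 1 atm) above the separated molecules at ωB97M-V/def2-TZVP//B3LYP-D3(BJ)/def2-SVP in the gas phase. Changing the standard state of the harmonic value leaves a barrier of 19.8 kcal/mol in free energy (harmonic, 1 M) above the separated molecules at ωB97M-V/def2-TZVP//B3LYP-D3(BJ)/def2-SVP in the gas phase.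

Then the level of theory, on unchanged geometries: with the saddle point and the minima on both sides kept as optimised at B3LYP-D3(BJ)/def2-SVP, the barrier in electronic energy above the separated molecules in the gas phase comes to 2.6 kcal/mol at B3LYP-D3(BJ)/def2-SVP, 11.1 kcal/mol at M06-2X/def2-TZVP, 5.8 kcal/mol at PBE0-D3(BJ)/def2-TZVP and 9.0 kcal/mol at ωB97M-V/def2-TZVP. Against the geometry's own level, set against B3LYP-D3(BJ)/def2-SVP, M06-2X/def2-TZVP//B3LYP-D3(BJ)/def2-SVP raises the barrier, counted from the separated molecules, by 8.5 kcal/mol, both in electronic energy in the gas phase. Likewise, set against B3LYP-D3(BJ)/def2-SVP, PBE0-D3(BJ)/def2-TZVP//B3LYP-D3(BJ)/def2-SVP raises the barrier, counted from the separated molecules, by 3.2 kcal/mol, both in electronic energy in the gas phase.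

Finally the medium. For acetonitrile, going from the gas phase to the SMD (solvation model based on density) continuum model of acetonitrile at B3LYP-D3(BJ)/def2-SVP, in electronic energy, raises the barrier, counted from the separated molecules, by 1.1 kcal/mol. For toluene, going from the gas phase to the SMD (solvation model based on density) continuum model of toluene at B3LYP-D3(BJ)/def2-SVP, in electronic energy, raises the barrier, counted from the separated molecules, by 1.3 kcal/mol.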